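`CC[C:2]#[N+:3][CH2-:9].COc1ccc([C:4]#[CH:6])cc1>>CC[C:2]1=[N:3][CH2:9][C:4](c2ccc(OC)cc2)=[CH:6]1`

`CC[C:2]#[N+:3][CH2-:9].CC(C)(C)[C:4]#[CH:6]>>CC[C:2]1=[N:3][CH2:9][C:4](C(C)(C)C)=[CH:6]1`

The two reactions shown share their class: either one, taken from left to right as drawn, is a 1,3-dipolar cycloaddition of a nitrile ylide to an alkyne.

One group separates the two drawings: the 4-methoxyphenyl member has a 4-methoxyphenyl ring on C4, and the tert-butyl member has a tert-butyl group on that atom. The left-hand side of each reaction holds two separate molecules. One of them is the same in both members: the nitrile ylide, a chain of C2, N3 and C9, with an ethyl group on C2, a formal positive charge on N3 and a formal negative charge on the methylene carbon C9. The other is a terminal alkyne, with the hydrogen on C6 and the changed group on C4. The right-hand side of each reaction holds one molecule, a five-membered ring made of C2, N3, C9, C4 and C6. Two bonds are new there: C2-C6 and C9-C4. No bond is lost outright. C6-C4 is a triple bond on the left-hand side and a double bond on the right-hand side. The carbon-nitrogen triple bond of the ylide appears as a double bond in the ring, and the two formal charges are gone. C4 is itself an atom whose bonds change, so the changed group stands directly on a reacting atom. On the left-hand side that atom is an alkyne carbon; on the right-hand side it is a ring carbon bonded to C9.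

The reaction energies compared come from the single level B3LYP-D3(BJ)/def2-SVP, for the gas phase; right-hand side less left-hand side, taken between the separate, relaxed molecules of the two sides: that is either member's reaction energy; structures are not part of the comparison: reactants and products are those of B3LYP-D3(BJ)/def2-SVP, and so are the harmonic frequencies; a difference of 1.0 kcal/mol or less is too close to call; above that, the lower reaction energy is the more negative or less positive one; the conditions behind a free energy are an ideal gas at 1 atm for each molecule, and 298.15 K; a product that is one molecule has less free motion than the two reactants had, and only the free energy counts that loss of entropy.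

In electronic energy the 4-methoxyphenyl member shows a reaction energy of -94.4 kcal/mol, the tert-butyl member one of -93.2 kcal/mol; the 4-methoxyphenyl member's reaction energy is the lower of the two, by 1.2 kcal/mol.

The 4-methoxyphenyl member has a reaction energy of -75.2 kcal/mol in free energy, the tert-butyl member one of -74.8 kcal/mol: a difference of 0.4 kcal/mol, too close to call.

Subtracting the 4-methoxyphenyl member's reaction energy from the tert-butyl member's gives the energy of a formal exchange: the tert-butyl member's reaction forwards, the 4-methoxyphenyl member's backwards.

Between electronic energy and free energy the shifts in reaction energy are +19.2 kcal/mol for the 4-methoxyphenyl member, +18.4 kcal/mol for the tert-butyl member; with its sign, the difference is +1.2 kcal/mol before and +0.4 kcal/mol after the change, 0.8 kcal/mol apart.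

For 175 pairs from 187 reactions of the class, the median shift of a reaction energy is 19.3 kcal/mol in size, the median change of a difference 0.4 kcal/mol; eight in ten differences change by 0.8 kcal/mol or less; for the 99 pairs that can be ranked in electronic energy, the ranking in free energy is the same in 82, reversed in none and too close to call in 17; this pair is part of that count.

For one more pair from the class, the difference in electronic energy is kept as the estimate in free energy, with 0.8 kcal/mol either way covering eight cases out of ten; in 82 of the 99 ranked pairs the lower member stays the same; for a single reaction energy the median shift is 19.3 kcal/mol, two times the difference's 0.4 kcal/mol or more; the counts compare one setting with the other and give no verdict on the harmonic treatment.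

For this pair the rule is off by 0.8 kcal/mol, a miss within the 0.8 kcal/mol that covers eight pairs in ten; the ranking that can be given in electronic energy, with the 4-methoxyphenyl member lower, is too close to call in free energy.

How often such an estimate holds was counted on some computed cases of the class; for further cases it may hold less often.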